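In `N#Cc1ccc([C:9]2=[CH:3][CH2:6][O:4][S@:2](=O)[CH2:8]2)cc1>>N#Cc1ccc([C:9]([CH:3]=[CH2:6])=[CH2:8])cc1.O=[S:2]=[O:4]` two bonds have to break, C8-S2 and C6-O4. C8-C9 rises to a double bond, C3-C6 rises to a double bond, O4-S2 rises to a double bond, and C9-C3 drops to a single bond. The ring comes apart into two molecules.

What has been changed? The reactant `N#Cc1ccc([C:9]2=[CH:3][CH2:6][O:4][S@:2](=O)[CH2:8]2)cc1` carries 4-cyanophenyl on C9, and `O=[S@@:2]1[CH2:8][CH:9]=[CH:3][CH2:6][O:4]1` carries hydrogen there. Nothing else differs. C9 is a reacting atom: it neither gains nor loses a bond, yet C8-C9 and C9-C3 both change order. C8, bonded to C9, holds the bond to S2 that breaks. This opens several questions. How high is the barrier in each member? Does the group touch the breaking bonds at the transition state? How evenly do the bonds change? Where does the step end?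

The barrier comes to hand once the terms are clear. Here the level is ωB97M-V/def2-TZVP//B3LYP-D3(BJ)/def2-SVP in the gas phase and the energies are given in electronic energy, unless something else is named; a barrier is counted from the reactant at its lowest located minimum. From the hydrogen member to the 4-cyanophenyl member the barrier in electronic energy above the reactant at its lowest located minimum at ωB97M-V/def2-TZVP//B3LYP-D3(BJ)/def2-SVP in the gas phase goes down by 2.7 kcal/mol, from 26.0 kcal/mol to 23.3 kcal/mol.

Where on the path does each saddle point stand? The transition state is central in both members.

Now the breaking bonds. C8-S2 starts at C8, the neighbour of the carbon that carries the group, and it is the bond to ask about next. How far has it come in each member? The bond orders are of Wiberg's kind, in the IAO basis, at B3LYP-D3(BJ)/def2-SVP. The two members are about the same in the mean share of their change in bond order that the two breaking bonds have made and the share of its change in bond order that C8-S2 has made, all at the transition state.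

C6-O4 is the other breaking bond, with C3 between C6 and the carbon C9. How far has this one come? The share of its change in bond order that C6-O4 has made at the transition state of the hydrogen member, 57%, is smaller than that at the transition state of the 4-cyanophenyl member, 63%.

How evenly do the bonds change in each member? The synchronicity at the transition state of the 4-cyanophenyl member, 0.92, is smaller than that at the transition state of the hydrogen member, 0.99.

Where does the step end? Sulfur dioxide leaves in both members, beside `C=CC(=C)c1ccc(C#N)cc1` in one and `C=CC=C` in the other. The reaction energy in electronic energy between the separate, relaxed molecules of the two sides at ωB97M-V/def2-TZVP//B3LYP-D3(BJ)/def2-SVP in the gas phase for the hydrogen member, 8.8 kcal/mol, and that for the 4-cyanophenyl member, 9.6 kcal/mol, are about the same.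

The method that gave the geometries has barriers of its own. The barrier in electronic energy above the reactant at its lowest located minimum at B3LYP-D3(BJ)/def2-SVP in the gas phase for the 4-cyanophenyl member, 19.0 kcal/mol, is lower than that for the hydrogen member, 21.5 kcal/mol.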